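How far apart do the two barriers of this step lie, and what margin do I keep for a further step of its class?

Look at the groups on the reacting atoms. In `[CH2-:8][N+:2]#[C:7]c1ccccc1` a phenyl ring sits on C7, and in `COC[C:4]#[N:1]` a methoxymethyl group sits on C4. The step with its labels is `c1ccc([C:7]#[N+:2][CH2-:8])cc1.COC[C:4]#[N:1]>>COC[C:4]1=[N:1][CH2:8][N:2]=[C:7]1c1ccccc1`. As drawn, from left to right, this step is a 1,3-dipolar cycloaddition of a nitrile ylide to a cyano group.

In the first molecule the chain runs from C7 through N2 to C8. C7 is triply bonded to N2, N2 carries a formal positive charge, and C8 is a methylene end with a formal negative charge. In the second molecule C4 is triply bonded to N1, and N1 bears no further group. C7 and C8 are the two ends of the ylide, and C4 and N1 are the two atoms of the cyano group. Two bonds form, C7-C4 and C8-N1, and C4-N1 drops to a double bond. The product holds a new five-membered ring, with C4, N1, C8, N2 and C7 in that order, and it carries no formal charges. In it C7 bears the phenyl ring and a double bond to N2, C4 bears the methoxymethyl group, and C8 stands as a methylene between the two nitrogens.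

Both barriers count from the separated molecules, at B3LYP-D3(BJ)/def2-SVP, with geometries and harmonic frequencies of that level, as ideal gases at 298.15 K and 1 atm each; in this class two molecules meet at the saddle point. The Gibbs free energy of activation is the electronic barrier plus the changes in zero-point energy and thermal enthalpy, plus the entropy term, which is minus the temperature times the change in entropy. This step shows 2.1 kcal/mol as electronic barrier and 15.9 kcal/mol in free energy, hence a correction of +13.8 kcal/mol. The entropy term alone comes to +12.9 kcal/mol: at the saddle point two molecules move as one unit, and free motion has turned into vibration. Counted over 34 of the class's steps, the correction has a median of +13.3 kcal/mol; the middle four fifths reach from +12.7 kcal/mol to +14.2 kcal/mol; the step told here lies inside that range. For a further step of the class: its electronic barrier plus 13.3 kcal/mol, margin 0.9 kcal/mol: enough in at least four of five counted steps. The rule's answer for this step is 15.4 kcal/mol, the calculated barrier 15.9 kcal/mol; they part by 0.5 kcal/mol: inside the margin.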